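`C[N:10]=[C:9]=[N:8]CC#N.C[C:5](=[O:1])[OH:2]`

N8-H2 and C9-O1 have to form and O2-H2 has to break in this drawing: `C[N:10]=[C:9]=[N:8]CC#N.C[C:5](=[O:1])[OH:2]>>C/[N:10]=[C:9](/[NH:8]CC#N)[O:1][C:5](C)=[O:2]`. As drawn, from left to right, this step is an addition of a carboxylic acid to a carbodiimide over a ring of six, giving the O-acylisourea. Partner A is `C[N:10]=[C:9]=[N:8]CC#N`, which bears N8, C9 and N10, and partner B is `C[C:5](=[O:1])[OH:2]`, which bears O1, O2, H2 and C5.

Start with what the structures show. In partner A, C9 stands between two nitrogens and is double-bonded to both. N10 carries a methyl group, and N8 carries a methylene group bearing the cyano group. In partner B, H2 is bonded to O2, and O1 is the carbonyl oxygen on C5. In the product, N8-C9 drops to a single bond, O1-C5 drops to a single bond and C5-O2 rises to a double bond. So the two oxygens of partner B swap roles.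

That leaves several open questions. How long are the three reacting bonds at the saddle point, and how far has each one come? Which partner gives electrons? What does it cost to bend each partner into shape?

The optimised saddle point has 1.25 Å for N8-H2 and 1.99 Å for C9-O1 and 1.23 Å for O2-H2 at the transition state, and it carries a single imaginary frequency of 1019i cm-1. For scale, partner B begins with O2-H2 measuring 1.00 Å at the reactant end of the path, and the product has N8-H2 measuring 1.02 Å at the product end of the path and C9-O1 measuring 1.40 Å.

To judge progress, note that the bond orders are of Wiberg's kind, in the IAO basis and the charges are IAO charges, at B3LYP-D3(BJ)/def2-SVP. Do the two bonds to H2 change at the same pace? N8-H2 and O2-H2 are about equally far along at the transition state, and along the path N8-H2 and O2-H2 change together. In numbers, N8-H2 has covered 49% of the way to its product bond order at the transition state, and O2-H2 has covered 49% of the way to its product bond order. For the new bond at C9, C9-O1 has covered 32% of the way to its product bond order. On average the three forming and breaking bonds stand at 43% of their change in bond order, and this is a central transition state. The path has a single stage.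

And what moves in the motion across the saddle point? Of the stretching of the three forming and breaking bonds in the imaginary mode, O2-H2 makes up 52%, and of the stretching of the three forming and breaking bonds in the imaginary mode, N8-H2 makes up 47%. Of the stretching of the three forming and breaking bonds in the imaginary mode, C9-O1 makes up 2%.

Now for the electrons. Looking at the orbitals of the separate partners, the gap from the HOMO of partner B to the LUMO of partner A at B3LYP-D3(BJ)/def2-SVP, 7.7 eV, is larger than the gap from the HOMO of partner A to the LUMO of partner B at B3LYP-D3(BJ)/def2-SVP, 7.4 eV. The charges on the central carbon are worth a look as well: the calculation has C9 with a charge of 0.35 e at the reactant end of the path and C9 with a charge of 0.41 e at the transition state.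

How high is the climb? Read every energy as free energy (harmonic, 1 atm) at ωB97X-D/def2-TZVP on geometries from B3LYP-D3(BJ)/def2-SVP in the gas phase unless the sentence names something else, and every barrier as measured from the complex of the two partners. In the calculation, the barrier in free energy (harmonic, 1 atm) above the complex of the two partners in the gas phase, always with the saddle point and the minima on both sides as optimised at B3LYP-D3(BJ)/def2-SVP, comes to 14.1 kcal/mol at B3LYP-D3(BJ)/def2-SVP, 14.3 kcal/mol at B3LYP-D3(BJ)/6-31G(d), 16.4 kcal/mol at ωB97M-V/def2-TZVP, 17.4 kcal/mol at ωB97X-D/6-311+G(d,p) and 17.3 kcal/mol at ωB97X-D/def2-TZVP.

What does the bending cost? The electronic distortion energy of partner A at B3LYP-D3(BJ)/def2-SVP in the gas phase, 19.2 kcal/mol, is smaller than that of partner B, 26.6 kcal/mol. Between the two bent partners, the calculation finds an electronic interaction energy of -44.1 kcal/mol between the two distorted partners at the transition state at B3LYP-D3(BJ)/def2-SVP in the gas phase.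

Where does the step end? In the calculation, it ends with a reaction energy of -5.0 kcal/mol between the minima at the two ends of the path, in free energy (harmonic, 1 atm) at ωB97X-D/def2-TZVP//B3LYP-D3(BJ)/def2-SVP in the gas phase.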